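The forecaster thought at once of the aldehyde carbon on seeing `Cl[C:2]1=[CH:5][CH:8]=[CH:6]C1.FC(F)[CH:4]=[O:9]>>FC(F)[C@@H:4]1[C@@:2]2(Cl)C[C@H:6]([CH:8]=[CH:5]2)[O:9]1`. The step drawn here, read from left to right, is a hetero-Diels-Alder reaction of a diene with a heterodienophile. Partner A is `Cl[C:2]1=[CH:5][CH:8]=[CH:6]C1`, which bears C2, C5, C6 and C8, and partner B is `[O:9]=[CH:4]C(F)F`, which bears C4 and O9.

Let us read the board slowly. In partner A the ring has five atoms, chlorine stands on C2, and C2 and C6 are the two ends of the diene. Partner B carries its difluoromethyl group on C4, the carbon of the aldehyde. Two bonds form, C2-C4 and C6-O9. C5-C8 rises to a double bond, C2-C5 and C8-C6 each drop to a single bond, and C4-O9 drops to a single bond. The new ring that closes in the product holds C2, C4, O9, C6, C8 and C5.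

The forecaster reasoned that the difluoromethyl group would make C4 strongly electrophilic. It reasoned, probably mistakenly, that the lone pairs of chlorine would make C2 more nucleophilic; such donation usually enriches C5 and the far end, C6, instead. The forecaster expected C2-C4 to be the shorter of the two new contacts at the saddle point. C6-O9 should be considerably longer, since oxygen would be a poor partner for what the forecaster took to be an unactivated diene end. The forecaster thought that an activated aldehyde and a reactive, locked diene should give a barrier lower than for a simple alkene partner. That barrier should still not be as low as for a highly polarised case. The transition state should lie roughly midway between reactants and product in overall progress.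

We keep those expectations on the board and leave the drawing. The optimised saddle point has a single imaginary frequency of 508i cm-1 and C2-C4 measuring 1.99 Å at the transition state. The forecast of 2.05 Å for C2-C4 turned out 0.06 Å too long, which counts as a hit. At the other new contact we find C6-O9 measuring 2.08 Å. The forecast of 2.45 Å for C6-O9 turned out 0.37 Å too long. The product end of the path has C2-C4 measuring 1.57 Å at the product end of the path and C6-O9 measuring 1.46 Å.

Next we turn to the bonds themselves: the bond orders are of Wiberg's kind, in the IAO basis and the charges are IAO charges, at B3LYP-D3(BJ)/def2-SVP. At the saddle point the two new contacts carry a C2-C4 bond order of 0.48 at the transition state and a C6-O9 bond order of 0.32. What about the bonds already drawn in the two molecules? The ring of partner A shows a C5-C8 bond order of 1.46, a C2-C5 bond order of 1.30 and a C8-C6 bond order of 1.41, and the carbonyl of partner B shows a C4-O9 bond order of 1.42. C2-C4 has made 51% of its change in bond order, and C6-O9 has made 36% of its change in bond order. The two forming bonds have made 43% of their change in bond order on average, with a synchronicity of 0.83 at the transition state.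

Where on the path does this saddle point stand? The blind forecast that the transition state would be central holds: this is a central transition state. Along the path the bonds change in one stage.

How do the frontier orbitals of our two molecules stand? In one pairing, the HOMO of partner A at -6.0 eV at B3LYP-D3(BJ)/def2-SVP faces the LUMO of partner B at -1.9 eV at B3LYP-D3(BJ)/def2-SVP. In the other, the HOMO of partner B at -7.9 eV at B3LYP-D3(BJ)/def2-SVP faces the LUMO of partner A at -0.9 eV at B3LYP-D3(BJ)/def2-SVP. The gap from the HOMO of partner B to the LUMO of partner A at B3LYP-D3(BJ)/def2-SVP, 7.0 eV, is larger than the gap from the HOMO of partner A to the LUMO of partner B at B3LYP-D3(BJ)/def2-SVP, 4.1 eV. Which way does charge travel between them? Partner A has given up 0.27 e of charge at the transition state, and partner B has taken up 0.27 e of charge at the transition state.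

We come to energies now, and what follows is electronic energy at ωB97M-V/def2-TZVP on geometries from B3LYP-D3(BJ)/def2-SVP in the gas phase, with each barrier counted from the separated molecules, wherever nothing else is named. The step as a whole comes to a reaction energy of -17.3 kcal/mol at ωB97M-V/def2-TZVP//B3LYP-D3(BJ)/def2-SVP in the gas phase, in electronic energy, between the separate, relaxed molecules of the two sides. What does it cost to bring the two molecules to the saddle point? The 22.0 kcal/mol of electronic energy to distort partner A, the 14.1 kcal/mol of electronic energy to distort partner B and the electronic interaction energy of -25.4 kcal/mol between them add up to the barrier of 10.7 kcal/mol in electronic energy above the separated molecules at B3LYP-D3(BJ)/def2-SVP in the gas phase. Then comes the climb itself: the barrier in electronic energy above the separated molecules in the gas phase, always with the saddle point and the minima on both sides as optimised at B3LYP-D3(BJ)/def2-SVP, comes to 10.7 kcal/mol at B3LYP-D3(BJ)/def2-SVP, 17.7 kcal/mol at B3LYP/6-31G(d), 15.4 kcal/mol at B3LYP-D3(BJ)/def2-TZVP, 14.0 kcal/mol at ωB97X-D/def2-SVP and 14.9 kcal/mol at ωB97M-V/def2-TZVP. The blind forecast of 19.0 kcal/mol for the barrier in electronic energy above the separated molecules at ωB97M-V/def2-TZVP//B3LYP-D3(BJ)/def2-SVP in the gas phase turned out 4.1 kcal/mol too high.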